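What could the forecaster see, and what was hidden from it? It had the drawn structures, the bonds that change, the level of theory, the medium and the question asked. It had no number from the calculation, so every height and every distance had to be reasoned out. The reaction as drawn is `C(#N)c1[c:3]([O-:9])c(C(F)(F)F)cc(C(N2CSc3ccccc23)=O)c1.[CH3:8][Cl:1]>>FC(c1cc(C(=O)N2c3c(SC2)cccc3)cc([c:3]1[O:9][CH3:8])C#N)(F)F.[Cl-:1]`. The change drawn is an SN2 attack on an alkyl halide by an aryloxide. In the substrate O9 carries the formal negative charge and is bonded to the ring carbon C3. The two ring carbons beside C3 bear the cyano group and the trifluoromethyl group, and the amide carbonyl stands opposite C3 on the ring. The chloromethane holds C8 and Cl1. O9-C8 forms and C8-Cl1 breaks.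

How strongly can this oxygen attack? The forecaster reasoned that the nucleophile was unusually weak. It thought the charge on oxygen was spread into the ring and drained by those three groups. It concluded that the stabilised anion left the step with scant driving force. It argued that the intrinsic cost of moving a methyl group between oxygen and chlorine would come on top. What then of the geometry? With so weak a nucleophile the transition state should be somewhat late. The forecaster expected substantial stretching of the carbon-chlorine bond before the oxygen bound firmly. It expected the forming bond to remain clearly longer than in the product.

Whose numbers are to test all this? The source of the geometries and energies is OrbMol v2, which is a neural network potential. One convention comes next: the scale is gas-phase electronic energy, from the complex of both partners, where nothing else is named.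

Which distances have to be known? For the bond that breaks, the calculation gives C8-Cl1 of length 1.80 Å at the path's start, against C8-Cl1 at 2.42 Å in the transition structure. The forecast of 2.28 Å for C8-Cl1 proved 0.14 Å too short. The forming bond needs two readings as well: O9-C8 at 1.45 Å at the path's product end, and O9-C8 at 1.84 Å at the transition state. The guess of 1.92 Å for O9-C8 proved 0.08 Å too long.

Distances alone say nothing direct about bonding, so a second measure is needed. Bond orders (Wiberg) and charges were computed with GFN2-xTB. The optimised structure has an O9-C8 bond order of 0.48 at the transition state and a C8-Cl1 bond order of 0.38, beside a C3-O9 bond order of 1.31. And what shape do the three reacting atoms make? The same structure has an angle O9-C8-Cl1 of 177° in the transition state.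

One question remains: what is the barrier? The calculation arrives at a barrier that comes to 28.7 kcal/mol. The blind forecast of 27.0 kcal/mol for the barrier lay 1.7 kcal/mol too low. A single initial conformer lies behind the barrier. The potential stands in for ωB97M-V with def2-TZVPD.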